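`C[C:8](C)=[C:6]=O.CCC(C)=[C:9]=[O:3]`

Two bonds have to be made here. C8-C9 forms, joining the carbon that carries two methyl groups in one ketene, `C[C:8](C)=[C:6]=O`, to the central carbon of the other ketene, `CCC(C)=[C:9]=[O:3]`. C6-O3 forms, joining the central carbon of the dimethyl ketene to the oxygen of the ketene with the ethyl and methyl groups. Two double bonds pay for this: C8-C6 drops to a single bond, and C9-O3 drops to a single bond. As drawn, from left to right, this step is a [2+2] cycloaddition of two ketenes to a 4-alkylidene beta-lactone (the diketene type).

Count the atoms in the drawn product, `CC/C(C)=[C:9]1/[O:3][C:6](=O)[C:8]1(C)C`: C9, C8, C6 and O3 make a four-membered ring. C6 keeps its carbonyl oxygen outside the ring. C9 keeps its double bond to the carbon with the ethyl and methyl groups. C8 ends up with its two methyl groups and two ring bonds, four bonds to carbon in all.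

As a synthetic chemist I want plain answers to a few questions. How high is the pass to this ring? How far does that figure differ from one level to the next, with the structures left untouched? Does the reaction energy differ as well?

The saddle point and the minima on both sides were optimised at B3LYP-D3(BJ)/def2-SVP; every other level here is a single point on those geometries. Barriers are counted from the separated molecules; unless something else is named they are given in electronic energy, in the gas phase, at B3LYP-D3(BJ)/def2-SVP. From the two ketenes to the saddle point, the calculation has a barrier in electronic energy above the separated molecules at B3LYP-D3(BJ)/def2-SVP in the gas phase that comes to 20.9 kcal/mol. One single point brings a barrier in electronic energy above the separated molecules at M06-2X/def2-TZVP//B3LYP-D3(BJ)/def2-SVP in the gas phase that comes to 23.6 kcal/mol. A second brings a barrier in electronic energy above the separated molecules at PBE0-D3(BJ)/def2-TZVP//B3LYP-D3(BJ)/def2-SVP in the gas phase that comes to 20.0 kcal/mol. A third brings a barrier in electronic energy above the separated molecules at ωB97X-D/def2-TZVP//B3LYP-D3(BJ)/def2-SVP in the gas phase that comes to 24.1 kcal/mol.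

Now the other end of the step, the ring as drawn against the two ketenes. For this pair of sides, the calculation sets down a -35.6 kcal/mol reaction energy in electronic energy between the separate, relaxed molecules of the two sides at B3LYP-D3(BJ)/def2-SVP in the gas phase. Beside it stands a -34.4 kcal/mol reaction energy in electronic energy between the separate, relaxed molecules of the two sides at M06-2X/def2-TZVP//B3LYP-D3(BJ)/def2-SVP in the gas phase. Then comes a -38.2 kcal/mol reaction energy in electronic energy between the separate, relaxed molecules of the two sides at PBE0-D3(BJ)/def2-TZVP//B3LYP-D3(BJ)/def2-SVP in the gas phase. Last comes a -35.7 kcal/mol reaction energy in electronic energy between the separate, relaxed molecules of the two sides at ωB97X-D/def2-TZVP//B3LYP-D3(BJ)/def2-SVP in the gas phase.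

Back to the pass, since that is the figure a chemist planning this ring looks for in a paper. Each barrier can now be set against the one from the level that found the geometry. Taking the levels in turn, in electronic energy in the gas phase, the change from B3LYP-D3(BJ)/def2-SVP to M06-2X/def2-TZVP//B3LYP-D3(BJ)/def2-SVP raises the barrier, counted from the separated molecules, by 2.7 kcal/mol. Next in turn, in electronic energy in the gas phase, the change from B3LYP-D3(BJ)/def2-SVP to PBE0-D3(BJ)/def2-TZVP//B3LYP-D3(BJ)/def2-SVP moves the barrier, counted from the separated molecules, by 0.9 kcal/mol, which counts as about the same. Finally, in electronic energy in the gas phase, the change from B3LYP-D3(BJ)/def2-SVP to ωB97X-D/def2-TZVP//B3LYP-D3(BJ)/def2-SVP raises the barrier, counted from the separated molecules, by 3.2 kcal/mol.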